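At the reactant end of the path every bond still stands as drawn on the left of this scheme: `C/[N+:6]([CH2-:1])=[CH:8]\C#N.CS[C:9]#[C:5]C>>CS[C:9]1=[C:5](C)[C@@H:8](C#N)[N:6](C)[CH2:1]1`. The step drawn here, read from left to right, is a 1,3-dipolar cycloaddition of an azomethine ylide to an alkyne.

Take the left side in turn. The azomethine ylide `C/[N+:6]([CH2-:1])=[CH:8]\C#N` has three reacting atoms in a row: C1, N6 and C8. N6 stands in the middle, carries a positive formal charge and bears a methyl group. C1 is a methylene end with two hydrogens; it carries the negative formal charge and is joined to N6 by a single bond as drawn. C8 is joined to N6 by a double bond, and it bears one hydrogen and a cyano group. The alkyne `CS[C:9]#[C:5]C` has C9 and C5 joined by a triple bond, with different groups at its two ends: C9 bears a methylthio group, attached through sulfur, and C5 bears a methyl group. Neither molecule holds a ring.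

Now compare the two sides of the scheme. The bond C8-C5 forms, joining the carbon with the cyano group to the carbon with the methyl group. The bond C1-C9 forms, joining the methylene end to the carbon with the sulfur on it. These are the two new bonds of the step. So three of the four carbons that take part carry a group other than hydrogen: the cyano group on C8, the methyl group on C5 and the methylthio group on C9, while C1 carries hydrogens alone. The triple bond C5-C9 becomes a double bond, and the double bond N6-C8 becomes a single bond.

The product `CS[C:9]1=[C:5](C)[C@@H:8](C#N)[N:6](C)[CH2:1]1` is a five-membered ring of four carbons and one nitrogen. Going round it, the atoms run N6, C1, C9, C5, C8 and back to N6. The groups all stay where they were: the methyl group on N6, the methylthio group on C9, the methyl group on C5, and the cyano group and hydrogen on C8. C1 is now a ring methylene. The formal charges of the ylide are gone, and C8 has become a stereocentre, with four different groups on it.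

Counted from the complex of the two partners, the energies are electronic, at B3LYP-D3(BJ)/def2-SVP in the gas phase; how far a bond has come is measured by the share made of its change in Wiberg bond order from end to end of the path. The barrier comes to 7.1 kcal/mol, the reaction energy to -58.1 kcal/mol. The saddle point in numbers: C8-C5 2.47 Å (bond order 0.20) and C1-C9 2.39 Å (bond order 0.23). There the two forming bonds have come 22% of their way on the mean; in its class, 123 steps computed alike, the median is 21% and eight of ten lie between 15% and 23%: this step lies at the upper edge of that span. Of these steps the half with a reaction energy of -67.2 kcal/mol or under has its saddle points at a median of 19%, the other half at 22%: in this class the bonds have come less far at the saddle points of the more downhill steps; this step is of the less downhill half. Three classes, computed alike and ordered by their median reaction energies, each with that median and, behind it, the median of how far the bonds have come at its saddle points: this step's own class, 123 steps: -67.2 kcal/mol, 21%; 614 steps of the kind a hetero-Diels-Alder reaction of a diene with a heterodienophile: -15.4 kcal/mol, 43%; 32 steps of the kind a [2+2] cycloreversion of a cyclobutanone to a ketene and an alkene: +22.7 kcal/mol, 52%.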